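The groups on the reacting atoms can be read straight off the drawing of the step: `CC(=O)[N-:3]/[N+:4](C)=[N:6]/C(F)(F)F.N#CC[C:9]#[CH:7]>>CC(=O)[N:3]1[N:4](C)[N:6](C(F)(F)F)[CH:7]=[C:9]1CC#N`. On the left stands an open chain of three nitrogens, N3, N4 and N6. N3 carries an acetyl group and the formal minus charge. The central N4 carries a methyl group and the formal plus charge. N6 carries a trifluoromethyl group and is joined to N4 by a double bond, while N3 is joined to N4 by a single bond. The partner is `[CH:7]#[C:9]CC#N`, an alkyne with its triple bond at the end of the chain. C7 is the terminal carbon and carries a hydrogen. C9 is the inner alkyne carbon and carries a methylene group, and that methylene carries a cyano group. The two ends of the nitrogen chain differ, with acetyl at one end and trifluoromethyl at the other, and the two alkyne carbons differ as well, with hydrogen on one and cyanomethyl on the other.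

As drawn, from left to right, this step is a 1,3-dipolar cycloaddition of an azimine to an alkyne.

Going through the drawing atom by atom gives the bond changes. N6 meets C7, and N3 meets C9: N6-C7 forms and N3-C9 forms. Two bonds form. This pairs the nitrogen bearing trifluoromethyl with the carbon bearing hydrogen, and the nitrogen bearing acetyl with the carbon bearing cyanomethyl. N6-N4 drops to a single bond. C7-C9, a triple bond in the alkyne, is a double bond in the product, `CC(=O)[N:3]1[C:9](CC#N)=[CH:7][N:6](C(F)(F)F)[N:4]1C`. The product is neutral as drawn, and both formal charges of the nitrogen chain are gone. Its ring has five atoms, in the sequence N3, N4, N6, C7, C9. Every group stays on the atom it started on: acetyl on N3, methyl on N4, trifluoromethyl on N6, hydrogen on C7 and cyanomethyl on C9. The cyano group stays outside the ring, one carbon away from it.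

A bond's progress is the share made of its change in Wiberg bond order from end to end of the path; the energies, electronic, in the gas phase, at B3LYP-D3(BJ)/def2-SVP, count from the complex of the two partners. 16.6 kcal/mol is the barrier, -57.6 kcal/mol the reaction energy. The saddle point has N6-C7 at 2.15 Å (bond order 0.33) and N3-C9 at 2.18 Å (bond order 0.30). The 158 steps of its class, computed alike, have a median of 30% for how far the two forming bonds have come at the saddle point, and eight of ten lie between 28% and 32%; here it is 30% on the mean: this step lies inside that span. Up to a reaction energy of -51.5 kcal/mol, their median, these steps make up the more downhill half, with saddle points at a median of 29%; the other half at 30%: within a point of each other: in this class the two halves do not part; this step is of the more downhill half. Its class beside two others computed alike, in the order of their median reaction energies; each gives that median and the median of how far the bonds have come at the saddle points: this step's class, 158 steps: -51.5 kcal/mol, 30%; a 1,3-dipolar cycloaddition of a sulfine (a thiocarbonyl oxide) to an alkene, 299 steps: -30.6 kcal/mol, 37%; an azide-tetrazole ring closure, 382 steps: +0.9 kcal/mol, 36%. In this step's class the bonds have come within 2 points of the class's median in eight of ten or more of the steps: so much to allow for on a next step of the class. At the more reliable ωB97M-V/def2-TZVP the median reaction energy for the 1,3-dipolar cycloaddition of a sulfine to an alkene would be about -27 kcal/mol in place of -30.6 kcal/mol. At ωB97M-V/def2-TZVP the median reaction energy for the azide-tetrazole ring closure would be about -5 kcal/mol in place of +0.9 kcal/mol, so over half of the steps counted for it are downhill, not uphill.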